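The structures as drawn come first: `COC(=O)OC/[C:4]([CH2:2]OC(=O)OC)=[O+:1]/[O-:8]>>COC(=O)OC/[C:4](=[CH:2]\OC(=O)OC)[O:1][OH:8]`. C4 carries O1, and O1 carries the end oxygen O8, with a formal positive charge on O1 and a formal negative charge on O8. Next to C4 stands C2, which bears H2 and the oxygen of a carbonate group. C4 also holds a methylene arm that ends in a second carbonate group.

What has to change? H2-O8 forms and H2-C2 breaks. In the same step, C2-C4 rises to a double bond and C4-O1 drops to a single bond. The step drawn here, read from left to right, is a 1,4-shift of a hydrogen from the syn alkyl group of a carbonyl oxide to its end oxygen.

How high is the saddle point of this transfer, and how much does the answer depend on the kind of energy quoted? What must be fixed before any height can be trusted? The convention comes first: energies are given in electronic energy at ωB97M-V/def2-TZVP//B3LYP-D3(BJ)/def2-SVP in the gas phase, unless something else is named, and a barrier is counted from the reactant at its lowest located minimum.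

In the calculation, the hydrogen transfer from C2 to O8 faces a 16.9 kcal/mol barrier in electronic energy above the reactant at its lowest located minimum at ωB97M-V/def2-TZVP//B3LYP-D3(BJ)/def2-SVP in the gas phase. What becomes of that height once zero-point energy is counted? The computed answer is a 14.0 kcal/mol barrier in electronic energy with zero-point energy above the reactant at its lowest located minimum at ωB97M-V/def2-TZVP//B3LYP-D3(BJ)/def2-SVP in the gas phase. Enthalpy is the next thing to check, and here the same saddle point shows a 13.7 kcal/mol barrier in enthalpy above the reactant at its lowest located minimum at ωB97M-V/def2-TZVP//B3LYP-D3(BJ)/def2-SVP in the gas phase.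

And free energy, with every vibration kept harmonic? For that kind of energy the step carries a 14.5 kcal/mol barrier in free energy (harmonic, 1 atm) above the reactant at its lowest located minimum at ωB97M-V/def2-TZVP//B3LYP-D3(BJ)/def2-SVP in the gas phase.

A sceptic asks next about the soft vibrations. The treatment of low modes after Grimme gives each vibration an entropy between that of a harmonic oscillator and that of a free rotor, the softer the vibration, the closer to the rotor, while zero-point energy and enthalpy stay harmonic. With that treatment the step carries a 14.3 kcal/mol barrier in free energy (low modes after Grimme, 1 atm) above the reactant at its lowest located minimum at ωB97M-V/def2-TZVP//B3LYP-D3(BJ)/def2-SVP in the gas phase.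

The standard state is still open. The harmonic treatment at the molar state gives a 14.5 kcal/mol barrier in free energy (harmonic, 1 M) above the reactant at its lowest located minimum at ωB97M-V/def2-TZVP//B3LYP-D3(BJ)/def2-SVP in the gas phase. The treatment after Grimme at that state gives a 14.3 kcal/mol barrier in free energy (low modes after Grimme, 1 M) above the reactant at its lowest located minimum at ωB97M-V/def2-TZVP//B3LYP-D3(BJ)/def2-SVP in the gas phase.

Where does the step lead? The path shows a -13.8 kcal/mol reaction energy in electronic energy between the minima at the two ends of the path at B3LYP-D3(BJ)/def2-SVP in the gas phase. The step closes on a -16.2 kcal/mol reaction energy in electronic energy between the minima at the two ends of the path at ωB97M-V/def2-TZVP//B3LYP-D3(BJ)/def2-SVP in the gas phase.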